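We put the step on the board, `S=C1N(CCCn2cncc2)C(C)=CC(C)(C)N1[C:4]([O:8][C:3](C)([CH3:1])C)=[O:2]>>C1C(C)(N(C(=S)N(C=1C)CCCn1cncc1)[C:4]([OH:2])=[O:8])C.[C:3](C)(=[CH2:1])C`, and we name the bonds that have to be made and broken: O2-H1 forms, O8-C3 breaks and C1-H1 breaks. In kind, the step is a loss of isobutene from a tert-butyl carbamate. In the drawing, C4-O2 becomes a single bond, C4-O8 rises to a double bond and C3-C1 rises to a double bond. Let us look at H1: in the reactant it is bonded to C1, and in the product it is bonded to O2. C1 is one of the three methyl carbons on C3, and C3 is bonded to O8. C4 carries O2, O8 and a ring nitrogen. That nitrogen stands between the thiocarbonyl carbon of the ring and a ring carbon with two methyl groups.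

One convention for the board: the bond orders are of Wiberg's kind, computed with GFN2-xTB. Now our questions. How long are the three bonds at the transition state? What are their bond orders there? What is the barrier, and where does the step finish?

We want the two sides of the arrow for comparison. The optimised reactant has O8-C3 at 1.47 Å at the reactant end of the path and C1-H1 measuring 1.09 Å at the reactant end. On the other side of the arrow, the product has an O2-H1 distance of 0.98 Å at the product end. Between these two pictures, the saddle point shows 1.43 Å for O2-H1 and 2.31 Å for O8-C3 and 1.24 Å for C1-H1 at the saddle point.

What do the bond orders say? For the three bonds on our list, the transition state has O2-H1 with a bond order of 0.26, O8-C3 with a bond order of 0.12 and C1-H1 with a bond order of 0.54. Around C4 we find C4-O2 with a bond order of 1.41 and C4-O8 with a bond order of 1.57. The carbon pair of the departing fragment shows C3-C1 with a bond order of 1.38.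

Now for the energies. The origin of both geometries and energies is OrbMol v2, which is a neural network potential. The potential imitates ωB97M-V/def2-TZVPD. Every electronic energy carries a correction from a small network trained on similar steps at the potential's target DFT level. Barriers start from the reactant-side minimum, as gas-phase electronic energy. What height does the transition state reach? For this step the computation finds a barrier that comes to 40.6 kcal/mol. And where does the step finish? On the product side we have an energy of reaction of 14.8 kcal/mol from start to end of the path, the products staying together as one complex. The barrier is that of a single initial conformer. Zero-point energy is not part of the electronic energies, and a hydrogen moves in this step.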